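The groups next to the metal carry this step, and here you see them on a ruthenium hydride complex meeting a ketone: `CCN1CCC2(CC1)C[C:4](=[O:6])c1ccc3ccccc3c1O2.[RuH:5]<-1<-2<-3<-4<-56(<-[cH]7[c]5([cH]1[c]4([cH]3[c]27C)C)C)<-[NH2:1]CC[N]6S(C)(=O)=O>>CCN1CCC2(CC1)C[C@H:4]([OH:6])c1ccc3ccccc3c1O2.[Ru:5]1<-2<-3<-4<-5<-6([N](CC[NH:1]1)S(C)(=O)=O)<-[cH]1[c]2(C)[cH]6[c]3([cH]4[c]51C)C`

What sits on the metal? At the start Ru5 holds mesitylene and a mesylated ethylenediamine. You also find the hydride H5 on Ru5 and the amine N1, with its H1, bonded to Ru5, while the second nitrogen carries the sulfonyl group. In the partner, C4 holds O6 as a ketone on a naphthalene ring, with an ether oxygen on the neighbouring ring carbon and a piperidine joined through a spiro centre. As drawn, C4-H5 and O6-H1 form, and Ru5-H5 and N1-H1 break. What happens here is the reduction of a carbonyl group by a ruthenium hydride and the amine bound beside it. At the start and at the end the two drawn molecules make up one complex. The energies and coordinates rest on the neural network potential OrbMol v2. The aromatic ring on C4 points away from the ring ligand of Ru5, and the opposite arrangement was not computed.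

The forecaster had the drawing, the kind of step, the method and a note on the starting form, and no number. The forecaster reasoned that the mesitylene, a rich ring donor, pushed density onto Ru5 and made H5 fairly hydridic, which ought to lower the barrier, while the sulfonyl group left its nitrogen a poor donor. It judged that any attraction between the ring ligand and the aromatic ring of the ketone was lost in this arrangement. It took the carbonyl at C4 for a poor acceptor, held by its ring in strong conjugation with the electron-donating naphthalene unit, and it expected the sacrifice of that conjugation to raise the barrier above that of a simple aryl ketone. It reasoned that the start was a hydrogen-bonded minimum with N1-H1 already engaging O6, and that the hydride moved first with the proton following in a concerted, asynchronous transfer. It judged the product, an amido metal hydrogen-bonded to the alcohol, uphill through lost conjugation and the electron-poor amido, and it therefore expected a somewhat late saddle point.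

What does the calculation find at the top of the climb? The hydride still bridges metal and carbon at the transition state, nearer to carbon, while the proton is on the move. C4-H5 reads 1.23 Å at the saddle point, and Ru5-H5 is 1.92 Å at the saddle point. For C4-H5 at the saddle the forecast stood at 1.55 Å, 0.32 Å too long, and the guess for Ru5-H5 at the saddle point, 1.74 Å, turned out 0.18 Å too short. O6-H1 is 1.40 Å at the transition state, and at the saddle point N1-H1 comes to 1.13 Å. At the transition state the angle Ru5-H5-C4 comes to 151°, and the angle N1-H1-O6 measures 166° at the saddle point. At the saddle point O6-C4 is 1.33 Å, and at the transition state Ru5-N1 stands at 2.10 Å. What about the two ends? No bond lengths are given for the start and the end, as too few were checked. A stop on the way, at an ion pair in which only the hydride has moved, is not ruled out by this method, and it would mean a second saddle point. OrbMol v2 approximates ωB97M-V/def2-TZVPD, and a small network trained at this level on similar steps corrected the electronic energies. Electronic energies contain no zero-point energy, and a hydrogen moves in this step. Barriers are counted from the starting form, as gas-phase electronic energy. The step takes a climb of 25.7 kcal/mol to the saddle point. Only one starting conformer and arrangement of the partners was followed. The step ends 12.0 kcal/mol above its start, which leaves a barrier that comes to 13.7 kcal/mol for the way back. And the forecast? The forecast of 12.0 kcal/mol for the barrier came out 13.7 kcal/mol too low. On end minus start the forecaster gave 5.0 kcal/mol, which is 7.0 kcal/mol too low.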